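As drawn, `C[N-:4][N+:6]#[C:5]C(F)(F)F` is a chain of three reacting atoms: N4 carries a methyl group, N6 stands in the middle, and C5 at the other end carries a trifluoromethyl group. Its partner `C[C:9]#[C:1]CO` has a triple bond between C9 and C1. C9 bears a methyl group and C1 a hydroxymethyl group. Both alkyne carbons thus carry one carbon substituent, and the difference lies in the hydroxyl on the C1 side.

Either end of the chain can meet either end of the triple bond, and this is the fork. On path 1, C5-C9 and N4-C1 form, giving `C[c:9]1[c:5](C(F)(F)F)[n:6][n:4](C)[c:1]1CO`, with the hydroxymethyl group on the ring carbon next to the methylated nitrogen. On path 2, C5-C1 and N4-C9 form, giving `C[c:9]1[c:1](CO)[c:5](C(F)(F)F)[n:6][n:4]1C`, where the hydroxymethyl and trifluoromethyl groups stand on neighbouring ring carbons. Each product holds a ring of five atoms, made of N4, N6, C5, C9 and C1.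

The forecaster reasoned that three small effects would decide the matter and that all three would point one way. It reasoned that the hydroxymethyl group would withdraw weakly relative to methyl, and, probably mistakenly, that C9 would then hold the larger coefficient in the occupied orbital of the alkyne; the usual picture puts that coefficient on C1, the end farther from the donating methyl. It reasoned that C5 would hold the dominant coefficient in the empty orbital of the dipole, and that matching the two would join C5 to C9. The forecaster argued that path 2 would bring the hydroxymethyl and trifluoromethyl groups together on adjacent carbons, and that path 1 would keep the hydroxymethyl group beside the smaller methyl group on N4. The forecaster thought that the hydroxyl could reach toward N4 on path 1, and that this contact would help that transition state a little. The forecaster expected that path 1 would have the lower barrier.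

Barriers are counted from the separated molecules; unless something else is named they are given in electronic energy, in the gas phase, at ωB97M-V/def2-TZVP//B3LYP-D3(BJ)/def2-SVP. The blind forecast that path 1 would have the lower barrier does not hold: the barrier in electronic energy above the separated molecules at ωB97M-V/def2-TZVP//B3LYP-D3(BJ)/def2-SVP in the gas phase on path 1, 8.5 kcal/mol, and that on path 2, 8.5 kcal/mol, are about the same. The barrier in electronic energy above the separated molecules at ωB97M-V/def2-TZVP//B3LYP-D3(BJ)/def2-SVP in the gas phase of path 2 and that of path 1 lie 0.0 kcal/mol apart, which counts as about the same. Path 2 and path 1 lie too close to name a winner.

The saddle points come next, each with its five reacting atoms joined in a ring. The charges are IAO charges and the bond orders are of Wiberg's kind, in the IAO basis, at B3LYP-D3(BJ)/def2-SVP. The transition state is early in both paths. Within each ring, the two forming bonds are the question. At the transition state of path 1, C5-C9 and N4-C1 are about equally far along, and at the transition state of path 2, C5-C1 and N4-C9 are about equally far along. The two paths are about the same in the mean share of their change in bond order that the two forming bonds have made, the charge on C5, the charge on N4 and the synchronicity, all at the transition state.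

The alkyne carbons remain to be looked at. On path 1, where C9 meets C5 and C1 meets N4, the calculation has C9 with a charge of -0.05 e at the transition state of path 1 and C1 with a charge of -0.07 e. On path 2 the partners are exchanged: C1 meets C5 and C9 meets N4, with C1 with a charge of -0.10 e at the transition state of path 2 and C9 with a charge of -0.03 e.

The products come next: the reaction energy in electronic energy between the separate, relaxed molecules of the two sides at ωB97M-V/def2-TZVP//B3LYP-D3(BJ)/def2-SVP in the gas phase on path 1, -117.7 kcal/mol, and that on path 2, -118.5 kcal/mol, are about the same. Two further barriers come from the geometry's own level: the barrier in electronic energy above the separated molecules at B3LYP-D3(BJ)/def2-SVP in the gas phase on path 1, 3.8 kcal/mol, and that on path 2, 3.7 kcal/mol, are about the same.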